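An ethyl group sits on one reacting carbon and a methyl group on another in the step as drawn: `CC[C:3]#[N+:9][CH2-:6].C[C:8]1=[CH:2]C1>>CC[C:3]1=[N:9][CH2:6][C@@:8]2(C)C[C@@H:2]12`. As drawn, from left to right, this step is a 1,3-dipolar cycloaddition of a nitrile ylide to an alkene. One molecule is the nitrile ylide, an open chain that runs from the ethyl group through C3 and N9 to C6. C3 carries the ethyl group and a triple bond to N9, and it has no hydrogen. N9 bears the formal positive charge and has C3 and C6 as its two neighbours. C6 is a methylene end with the formal negative charge. The reacting ends of this chain are therefore C3 and C6, with N9 between them. The other molecule is a cyclopropene. C8 and C2 are joined by the double bond of its three-membered ring, and an unlabelled methylene carbon closes that ring to both of them. C8 carries the methyl group and no hydrogen, while C2 carries one hydrogen. Two bonds form. C3-C2 joins the ethyl-bearing end of the ylide to the hydrogen-bearing alkene carbon, and C6-C8 joins the methylene end to the methyl-bearing alkene carbon. C2-C8 drops to a single bond. The product is neutral. Its new ring has five members, C3, N9, C6, C8 and C2, and it shares C2-C8 with the three-membered ring. In the new ring C3 bears the ethyl group and a double bond to N9, C6 is a neutral methylene between N9 and C8, C8 is a quaternary carbon with the methyl group, and C2 has its one hydrogen. Barriers from the complex of the two partners, in electronic energy, in the gas phase, on geometries optimised at B3LYP-D3(BJ)/def2-SVP. The two molecules first bind to a complex that lies 4.3 kcal/mol below them at B3LYP-D3(BJ)/def2-SVP; from the separated molecules the saddle point stands at 1.4 kcal/mol: the barriers here count from the complex, where the climb starts. One caution: in a basis of this size each partner borrows the other's basis functions once the two are close, which lowers the complex and the transition state by a few kcal/mol against the separated molecules (basis-set superposition). The barrier of this step: 5.7 kcal/mol at B3LYP-D3(BJ)/def2-SVP; 6.6 kcal/mol at B3LYP-D3(BJ)/def2-TZVP; the move, +0.9 kcal/mol. The class's own record, 193 steps computed alike: a median move of +0.3 kcal/mol, eight of ten from -0.3 kcal/mol to +0.7 kcal/mol: this step lies over the upper end of that span. Between B3LYP-D3(BJ)/def2-SVP and B3LYP-D3(BJ)/def2-TZVP the class's median move is small, +0.3 kcal/mol: on a next step of this class computed alike it is the allowance that counts: 0.6 kcal/mol around the barrier at B3LYP-D3(BJ)/def2-SVP with the median added, as in eight of ten or more of these steps. On this step itself 5.7 kcal/mol with the median added gives 6.0 kcal/mol, 0.6 kcal/mol from the 6.6 kcal/mol at B3LYP-D3(BJ)/def2-TZVP: within that allowance; that allowance is the span's longer side: a step can lie beyond the nearer end of the span and within the allowance; with nothing added the two barriers lie 0.9 kcal/mol apart; this step is itself among the 193 steps counted.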